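How high is the barrier in this step, and what does its transition state look like: `CC/[CH:8]=[N+:5](/C)[CH2-:9].C[C:7]#[C:2]CO>>CC[C@@H:8]1[N:5](C)[CH2:9][C:2](CO)=[C:7]1C`?

Let us begin with what the forecaster could see, and what not. The forecaster saw the structures, the bonds that change, the level, the medium and the question; it saw no energy, no length and no orbital from the calculation.

The step drawn here, read from left to right, is a 1,3-dipolar cycloaddition of an azomethine ylide to an alkyne.

Partner A is `[CH2-:9]/[N+:5](C)=[CH:8]\CC`, which bears N5, C8 and C9, and partner B is `C[C:7]#[C:2]CO`, which bears C2 and C7.

Read the drawing atom by atom. In partner A, N5 stands between C8 and C9 and carries a methyl group and a formal positive charge. C8 bears the ethyl group and is joined to N5 by a double bond. C9 is a methylene end with a formal negative charge. In partner B, C7 and C2 share the triple bond; C7 bears a methyl group and C2 a hydroxymethyl group. Two bonds form, C8-C7 and C9-C2, and a five-membered ring closes through N5. In that ring C8-N5 drops to a single bond, and C7-C2 ends as the ring's double bond.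

Now the reasoning from those structures. The forecaster pictured the ylide as a strongly nucleophilic, high-energy dipole. It reasoned that the alkyne would be nearly unactivated, with neither of its two groups strongly withdrawing or donating electrons. The forecaster thought that the filled orbital of the ylide would pair mainly with the empty orbital of the alkyne. No activating group would lower the barrier, and the reactivity of the ylide should still keep it below what a neutral dipole would need. The forecaster judged that the unsubstituted end C9 would be the more exposed one with more carbanion character, so C9-C2 should be the shorter of the new bonds. With the ethyl group on C8 and the methyl group on C7, C8-C7 should be the longer contact. The forecaster reasoned that a strongly exothermic step should have an early transition state, with both distances long.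

Now to the calculation, and to the geometry of the saddle point. The optimised structure has a C8-C7 distance of 2.49 Å at the transition state; the forecast of 2.45 Å for C8-C7 proved 0.04 Å too short, which counts as a hit. For the other new bond, the computed structure has a C9-C2 distance of 2.51 Å; the forecast of 2.25 Å for C9-C2 proved 0.26 Å too short. The finished ring has a C8-C7 distance of 1.52 Å at the product end of the path and a C9-C2 distance of 1.51 Å.

How far have the bonds come at the saddle point? By bond order is meant the Wiberg bond order in the IAO basis, by charge the IAO charge, at B3LYP-D3(BJ)/def2-SVP. The new contacts carry a C8-C7 bond order of 0.20 at the transition state and a C9-C2 bond order of 0.20. Among the bonds already present, the structure has a C8-N5 bond order of 1.33, a C9-N5 bond order of 1.33 and a C7-C2 bond order of 2.55. On average the two forming bonds stand at 19% of their change in bond order. The blind forecast that the transition state would be early holds: this is an early transition state.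

Next come the frontier orbitals of the free partners. Partner A offers the HOMO of partner A at -4.1 eV at B3LYP-D3(BJ)/def2-SVP, and partner B offers the LUMO of partner B at 0.7 eV at B3LYP-D3(BJ)/def2-SVP. The gap from the HOMO of partner B to the LUMO of partner A at B3LYP-D3(BJ)/def2-SVP, 7.0 eV, is larger than the gap from the HOMO of partner A to the LUMO of partner B at B3LYP-D3(BJ)/def2-SVP, 4.8 eV.

Energy is the remaining question. What follows is electronic energy at ωB97M-V/def2-TZVP on geometries from B3LYP-D3(BJ)/def2-SVP in the gas phase, with each barrier counted from the complex of the two partners, wherever nothing else is named. Shaping the partners comes first in this account: the calculation charges 6.9 kcal/mol of electronic energy to distort partner A into its transition-state shape at B3LYP-D3(BJ)/def2-SVP in the gas phase. Partner B needs 7.5 kcal/mol of electronic energy to distort partner B into its transition-state shape at B3LYP-D3(BJ)/def2-SVP in the gas phase. Once distorted, the partners meet with an electronic interaction energy of -15.3 kcal/mol between the two distorted partners at the transition state at B3LYP-D3(BJ)/def2-SVP in the gas phase. For the step as a whole, the computed figure is a -79.4 kcal/mol reaction energy between the minima at the two ends of the path, in electronic energy at ωB97M-V/def2-TZVP//B3LYP-D3(BJ)/def2-SVP in the gas phase.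

That leaves the height of the barrier. On the geometries optimised at B3LYP-D3(BJ)/def2-SVP, the saddle point's and those of the minima on both sides, the barrier in electronic energy above the complex of the two partners in the gas phase comes to 4.7 kcal/mol at B3LYP-D3(BJ)/def2-SVP, 3.4 kcal/mol at PBE0-D3(BJ)/def2-SVP, 6.9 kcal/mol at ωB97X-D/6-311+G(d,p), 7.8 kcal/mol at ωB97X-D/def2-TZVP and 6.0 kcal/mol at ωB97M-V/def2-TZVP. The blind forecast of 14.0 kcal/mol for the barrier in electronic energy above the complex of the two partners at ωB97M-V/def2-TZVP//B3LYP-D3(BJ)/def2-SVP in the gas phase proved 8.0 kcal/mol too high.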